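The question: in `c1(C)nc(N)[c:8]([CH2:2]N(C=O)/C(=C2\SC(OCC2)=O)C)cc1.c12C(=O)[N:1](C(=O)c2cccc1)[O:9]>>O=C1S/C(=C(/C)N(C=O)[CH:2][c:8]2c(N)nc(C)cc2)CCO1.c1cc2C([N:1](C(=O)c2cc1)[OH:9])=O`, how high is the barrier for moving H2 from C2 to O9?

The reaction is a hydrogen atom transfer to the phthalimide N-oxyl radical.

On the left, C2 is a methylene carbon bonded to H2, a second hydrogen, a nitrogen and C8. C8 belongs to a pyridine ring that also bears an amino group on the neighbouring carbon and a methyl group. The nitrogen on C2 holds a formyl group and an alkene carbon, whose double bond runs to a ring carbon bonded to sulfur. That ring has six members, among them oxygen, sulfur and a carbonyl carbon. The partner, the phthalimide oxyl, has its unpaired electron on O9, which is bonded to N1, and N1 stands between two carbonyl groups.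

The drawn structures fix the bond changes: H2-O9 forms and C2-H2 breaks. On the right, C2 is a radical carbon with one hydrogen, and O9 is the oxygen of a hydroxyl group on N1.

Three questions remain. How long are the forming and breaking bonds at the transition state? Do the neighbouring bonds C2-C8 and N1-O9 change in length? How high does the barrier lie, and where does the step finish?

The transition state has lengths of 1.27 Å for H2-O9 and 1.29 Å for C2-H2 at the transition state. For comparison, the calculation yields C2-H2 at 1.10 Å at the reactant end, and in the product an H2-O9 distance of 0.98 Å at the path's end.

For the bond between C2 and the pyridine ring, the optimised structures show a C2-C8 length of 1.50 Å in the path's first minimum, a C2-C8 distance of 1.47 Å in the transition structure and a C2-C8 distance of 1.41 Å in the path's last minimum. On the partner, the same three structures show N1-O9 at 1.25 Å at the path's start, an N1-O9 distance of 1.33 Å in the transition state and an N1-O9 distance of 1.36 Å at the product end.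

Now the energies: gas-phase free energy (low modes treated after Grimme, at 298 K and 1 atm) is meant, measured from the complex of the two partners.

Both geometries and energies were taken from a neural network potential, OrbMol v2. The potential approximates ωB97M-V/def2-TZVPD. A small network trained on similar steps at the potential's target DFT level corrected each electronic energy.

The calculation gives this step a barrier that comes to 15.9 kcal/mol. For the products it has a reaction energy of 3.0 kcal/mol between the minima at either end, with the products still together as one complex. Only one starting arrangement and conformer of the partners was followed. The thermal terms stem from the uncorrected potential.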